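What does the group on the ester oxygen do to the barrier of this ring closure, and what else changes from member to member?

Look at one position only: the group on the single-bonded oxygen of the ester. Four groups are tried there: isopropyl in `C=CC(=O)OC(C)C`, allyl in `C=CCOC(=O)C=C`, phenyl in `C=CC(=O)Oc1ccccc1` and cyanomethyl in `C=CC(=O)OCC#N`. Everything else stays the same, and each ester meets the same partner, `C#[N+][O-]`.

All four members share one reaction, drawn here for the isopropyl ester: `[CH:4]#[N+:2][O-:9].CC(C)OC(=O)[CH:3]=[CH2:7]>>CC(C)OC(=O)[C@H:3]1[O:9][N:2]=[CH:4][CH2:7]1`. The labels carry over to the other three. Two bonds form, C4-C7 and O9-C3. C4-N2 drops to a double bond, and C7-C3 drops to a single bond. At the transition state the reacting atoms C3, C7, C4, N2 and O9 form a ring of five atoms.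

The varied group touches none of these atoms. From C3 you walk through the carbonyl carbon and then the ester oxygen to reach it. As drawn, the members sort by the atom bound to that oxygen. In the phenyl member it is a carbon of a six-membered ring. In the other three it is a saturated carbon, which bears two methyl groups in the isopropyl member and is a methylene in the allyl and cyanomethyl members. Those two differ in what the methylene carries: a carbon-carbon double bond in the allyl member, a cyano group in the cyanomethyl member.

So how high is the climb for each member, and what else changes along with it?

One convention comes in here: barriers are counted from the separated molecules; unless something else is named they are given in electronic energy, in the gas phase, at ωB97M-V/def2-TZVP//B3LYP-D3(BJ)/def2-SVP. The calculation then places the four esters in rising order of the barrier in electronic energy above the separated molecules at ωB97M-V/def2-TZVP//B3LYP-D3(BJ)/def2-SVP in the gas phase: the phenyl member, 10.6 kcal/mol, and the cyanomethyl member, 10.8 kcal/mol, and the isopropyl member, 11.3 kcal/mol, and the allyl member, 11.6 kcal/mol, about the same. The values span a range of 1.0 kcal/mol between the lowest and the highest value of the barrier in electronic energy above the separated molecules at ωB97M-V/def2-TZVP//B3LYP-D3(BJ)/def2-SVP in the gas phase in the series. Beside that figure stands a range of 0.8 kcal/mol between the lowest and the highest value of the barrier in electronic energy above the separated molecules at B3LYP-D3(BJ)/def2-SVP in the gas phase in the series.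

The next quantity to set beside the barriers is the reaction energy. Closing the ring comes with a reaction energy of -46.6 kcal/mol in electronic energy between the separate, relaxed molecules of the two sides at ωB97M-V/def2-TZVP//B3LYP-D3(BJ)/def2-SVP in the gas phase for the isopropyl member. Next stands a reaction energy of -46.9 kcal/mol in electronic energy between the separate, relaxed molecules of the two sides at ωB97M-V/def2-TZVP//B3LYP-D3(BJ)/def2-SVP in the gas phase for the allyl member. Then comes a reaction energy of -46.4 kcal/mol in electronic energy between the separate, relaxed molecules of the two sides at ωB97M-V/def2-TZVP//B3LYP-D3(BJ)/def2-SVP in the gas phase for the phenyl member. The remaining ester has a reaction energy of -45.8 kcal/mol in electronic energy between the separate, relaxed molecules of the two sides at ωB97M-V/def2-TZVP//B3LYP-D3(BJ)/def2-SVP in the gas phase for the cyanomethyl member.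

Now to the transition state itself. By bond order is meant the Wiberg bond order in the IAO basis, at B3LYP-D3(BJ)/def2-SVP. How far has each new bond come by that point? Start from the isopropyl ester: C4-C7 has covered 32% of the way to its product bond order at the transition state of the isopropyl member, and O9-C3 has covered 19% of the way to its product bond order. With the allyl group in place, C4-C7 has covered 32% of the way to its product bond order at the transition state of the allyl member, and O9-C3 has covered 19% of the way to its product bond order. On the phenyl ester, C4-C7 has covered 33% of the way to its product bond order at the transition state of the phenyl member, and O9-C3 has covered 19% of the way to its product bond order. And in the cyanomethyl ester, C4-C7 has covered 33% of the way to its product bond order at the transition state of the cyanomethyl member, and O9-C3 has covered 19% of the way to its product bond order.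

What about the distances between the atoms that are joining? The optimised structures have lengths of 2.15 Å for C4-C7 and 2.45 Å for O9-C3 at the transition state of the isopropyl member. With the allyl group there are lengths of 2.15 Å for C4-C7 and 2.45 Å for O9-C3 at the transition state of the allyl member. The phenyl ester shows lengths of 2.14 Å for C4-C7 and 2.46 Å for O9-C3 at the transition state of the phenyl member. The cyanomethyl ester shows lengths of 2.14 Å for C4-C7 and 2.45 Å for O9-C3 at the transition state of the cyanomethyl member.

Where on the path does that saddle point stand? The transition state is early in all four members.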